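`CC(C)/[CH:1]=[S+:5]/[O-:8].C1CC1[CH:4]=[CH2:6]>>CC(C)[C@H:1]1[S:5][O:8][C@H:4](C2CC2)[CH2:6]1`

`CC(C)/[CH:1]=[S+:5]/[O-:8].c1cc([CH:4]=[CH2:6])cs1>>CC(C)[C@@H:1]1[S:5][O:8][C@@H:4](c2ccsc2)[CH2:6]1`

The two reactions shown share their class: either one, taken from left to right as drawn, is a 1,3-dipolar cycloaddition of a sulfine (a thiocarbonyl oxide) to an alkene.

A single group separates the two reactions: the cyclopropyl member has a cyclopropyl group on C4, and the 3-thienyl member has a 3-thienyl group on that atom. On the left-hand side of each reaction stand two separate molecules. One is the sulfine, common to both members, with an isopropyl group and a hydrogen on C1, the double bond C1-S5, and O8 on S5; S5 carries a formal positive charge and O8 a formal negative one. The other is the alkene, with the double bond C6-C4, a methylene end at C6 and the varied group on C4. On the right-hand side of each stands one molecule, a five-membered ring running through C1, S5, O8, C4 and C6, with no formal charges. Two bonds form in both members: C1-C6 and O8-C4. C1-S5 drops to a single bond, and C6-C4 drops to a single bond. The changed group sits directly on C4, an atom whose bonds change: on the left-hand side C4 is an alkene carbon, and on the right-hand side it is a ring carbon bonded to O8 and C6.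

Gas phase and electronic energy are common to the four reaction energies; a difference of 1.0 kcal/mol or less is too close to call; above that, the lower reaction energy is the more negative or less positive one; the four numbers rest on the structures optimised at B3LYP-D3(BJ)/def2-SVP; one definition serves both members: right-hand side less left-hand side, taken between the separate, relaxed molecules of the two sides.

The cyclopropyl member's reaction energy at B3LYP-D3(BJ)/def2-SVP amounts to -45.3 kcal/mol, the 3-thienyl member's to -43.0 kcal/mol; the two differ by 2.3 kcal/mol, with the cyclopropyl member the lower.

For the reaction energy at ωB97M-V/def2-TZVP the calculation returns -36.9 kcal/mol for the cyclopropyl member and -35.3 kcal/mol for the 3-thienyl member: a difference of 1.6 kcal/mol, and the cyclopropyl member lies lower.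

The 3-thienyl member's reaction energy less the cyclopropyl member's equals the energy of an exchange on paper, in which the 3-thienyl member's reaction runs forwards and the cyclopropyl member's backwards.

The step from B3LYP-D3(BJ)/def2-SVP to ωB97M-V/def2-TZVP changes the reaction energy of the cyclopropyl member by +8.4 kcal/mol and that of the 3-thienyl member by +7.7 kcal/mol; the difference between the two changes by 0.7 kcal/mol, from +2.3 kcal/mol to +1.6 kcal/mol.

For 480 pairs from 376 reactions of the class, signs aside, the median is 8.2 kcal/mol for a reaction energy's shift and 0.8 kcal/mol for a difference's change, and 1.7 kcal/mol bounds the change in eight pairs out of ten; of 374 pairs with a lower member at B3LYP-D3(BJ)/def2-SVP, that member is still the lower at ωB97M-V/def2-TZVP in 318, the other one in 3, and the call is too close in 53; that count includes this pair.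

For a pair of the class that was not counted, the difference at ωB97M-V/def2-TZVP can be put equal to the one at B3LYP-D3(BJ)/def2-SVP, a rule that is off by 1.7 kcal/mol or less eight times out of ten; in 318 of the 374 ranked pairs the lower member stays the same; the 0.8 kcal/mol of a difference compares with 8.2 kcal/mol for a reaction energy on its own: at least double; the counts compare one setting with the other and give no verdict on either level.

This pair's own difference changes by 0.7 kcal/mol between the two settings, within the rule's 1.7 kcal/mol; the ranking is the same both times: the cyclopropyl member lies lower at B3LYP-D3(BJ)/def2-SVP and at ωB97M-V/def2-TZVP.

How often such an estimate holds was counted on some computed cases of the class; for further cases it may hold less often.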